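At the reactant end of the path no bond has started to change, and the step is drawn as `CO/[CH:4]=[C:2](C(F)(F)F)/[CH:5]=[CH:6]\[CH:10]=[CH:1]/[CH3:9]>>CO[CH2:4]/[C:2](C(F)(F)F)=[CH:5]\[CH:6]=[CH:10]/[CH:1]=[CH2:9]`. As drawn, from left to right, this step is a [1,7]-sigmatropic hydrogen shift. The reactant is an open chain of seven carbon atoms, which run C4, C2, C5, C6, C10, C1, C9 from one end to the other. Along this chain double and single bonds alternate: C4-C2, C5-C6 and C10-C1 are double, while C2-C5, C6-C10 and C1-C9 are single. The end atom C9 belongs to a methyl group, and H9 is one of its three hydrogens. The end atom C4, which receives H9, carries one hydrogen and a methoxy group, attached through the oxygen. Its neighbour C2 carries the trifluoromethyl group and is the one carbon of the chain with no hydrogen. The remaining four atoms, C5, C6, C10 and C1, each carry one hydrogen and no further group. One bond forms and one breaks, both at H9. H9-C9 breaks and H9-C4 forms, which carries H9 from one end of the chain to the other. The six carbon-carbon bonds of the chain all change order. C9-C1, C10-C6 and C5-C2 each rise to a double bond, and C1-C10, C6-C5 and C2-C4 each drop to a single bond. The product is again an open chain with three double bonds, now C2-C5, C6-C10 and C1-C9, so each double bond of the reactant has moved one position toward C9. C9 is now a methylene end with two hydrogens, joined to C1, which keeps its one hydrogen. C4 now has four single bonds: to C2, to the methoxy oxygen and to two hydrogens, the former H9 among them. C4 and its methoxy group thus make up a methoxymethyl group on C2. C2 still carries the trifluoromethyl group, now on a carbon doubly bonded to C5, and the methoxy oxygen stays on C4 throughout. Reactant and product are isomers. A bond's progress is the share made of its change in Wiberg bond order from end to end of the path; the energies, electronic, in the gas phase, at B3LYP-D3(BJ)/def2-SVP, count from the minimum at the reactant end of the path. This step's barrier is 19.9 kcal/mol and its reaction energy +7.3 kcal/mol. The saddle point has H9-C4 at 1.34 Å (bond order 0.48) and H9-C9 at 1.40 Å (bond order 0.42). The 167 steps of its class, computed alike, have a median of 49% for how far the two forming and breaking bonds have come at the saddle point, and eight of ten lie between 46% and 51%; here it is 54% on the mean: this step lies over the upper end of that span. Up to a reaction energy of -1.8 kcal/mol, their median, these steps make up the half with the lower reaction energies, with saddle points at a median of 48%; the other half at 50%: in this class the bonds have come less far at the saddle points of the steps with the lower reaction energies; this step is of the half with the higher reaction energies. Its class beside two others computed alike, in the order of their median reaction energies; each gives that median and the median of how far the bonds have come at the saddle points: a 1,3-dipolar cycloaddition of a nitrile oxide to an alkyne, 120 steps: -76.2 kcal/mol, 18%; a [2,3]-sigmatropic rearrangement of an allylic sulfoxide or selenoxide (the Mislow-Evans type), 43 steps: -10.6 kcal/mol, 45%; this step's class, 167 steps: -1.8 kcal/mol, 49%. In this step's class the bonds have come within 3 points of the class's median in eight of ten or more of the steps: so much to allow for on a next step of the class; less far the lower that next step's reaction energy. This step's barrier is better taken from ωB97M-V/def2-TZVP, which on the same geometries gives 27.4 kcal/mol. At ωB97M-V/def2-TZVP the median reaction energy for the [2,3]-sigmatropic rearrangement of an allylic sulfoxide or selenoxide would be about -2 kcal/mol in place of -10.6 kcal/mol. By experiment, the equilibrium between an allylic sulfoxide and its sulfenate usually lies on the side of the sulfoxide.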